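Which bonds have to be made and broken, named by their atoms, in `[H]/[C-:4]=[N+:7](O)/[C:8](N)=C/C>>C/C=[C:8](N)/[CH:4]=[N:7]/O`? The class of this step gathers steps that start from one molecule, drawn from a public data set and recomputed at one level, in each of which, as here, a carbon-carbon bond forms and a carbon-nitrogen bond breaks. The sorting looks at the changing bonds and at which of them share an atom, at nothing beyond in the molecule; the members hold up to 10 non-hydrogen atoms.

C8-C4 forms and C8-N7 breaks. The reactant is an open chain with a branch at N7. N7 carries a formal positive charge and three substituents: C4 through a double bond, a hydroxy group through a single bond, and C8 through a single bond. C4 is the end of the chain on that side, and it carries one hydrogen and a formal negative charge. C8 is an alkene carbon: it bears an amino group and is joined by a double bond to a carbon that holds one hydrogen and a methyl group. The reacting atoms stand three in a row, C4, N7 and C8, and in the reactant C4 and C8 are linked through N7 alone. The product carries no formal charge on any atom. What is new in it is the bond between C8 and C4: C4 now bears its hydrogen and C8, and N7 bears C4 and the hydroxy group.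

Measured from the minimum at the reactant end of the path, the two barriers share one level, B3LYP-D3(BJ)/def2-SVP in the gas phase, which also gave geometries and harmonic frequencies; in this class one molecule passes through the saddle point. A barrier with zero-point energy is the electronic barrier plus the change in the energy that vibrations retain at absolute zero. This step has an electronic barrier of 41.8 kcal/mol; with zero-point energy it stands at 39.2 kcal/mol: a correction of -2.6 kcal/mol. Counted over 135 of the class's steps, the correction has a median of -1.7 kcal/mol; the middle four fifths reach from -2.8 kcal/mol to -1.0 kcal/mol; the step told here lies inside that range. To estimate a further step of this class, take 1.7 kcal/mol off its electronic barrier and expect to be within 1.1 kcal/mol, as for at least four in five counted steps. Here: 41.8 kcal/mol less 1.7 kcal/mol leaves 40.1 kcal/mol, against 39.2 kcal/mol computed: 0.9 kcal/mol apart, inside the margin.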